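Question: how high is the barrier when `CC[C:5](C)=[N+:9]=[N-:7]` adds to `C[C:1]#[C:3]CO` to give `CC[C@]1(C)N=NC(C)=C1CO`, how long are the two new bonds at the saddle point, and where on the way does that saddle point lie?

On seeing the structures, the forecaster thought of a cycloaddition of a three-atom unit onto a triple bond. The forecaster reasoned that the diazo carbon would be the attacking end of that unit. It reasoned that the triple bond would be only weakly polarised by its methyl and hydroxymethyl groups. For the barrier, the forecaster judged the diazo compound to be a fairly reactive species. The forecaster argued that the alkyne should be sluggish, since it carries no activating group and has a substituent at each end. The forecaster assumed that the two alkyl groups on the diazo carbon would hamper its approach. It also expected a further cost in free energy from bringing two molecules into one. For the geometry, the forecaster pictured the carbon-carbon contact as the tighter one, because the diazo carbon was thought to open the attack. The nitrogen-carbon contact should then be the wider of the two. As to the position, the forecaster thought that a strongly exergonic ring closure would place the saddle point near the reactants by structure. The forecaster concluded that the uneven bond making and the height of the barrier should make it central overall.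

Now the structures as drawn. To fix the names, partner A is `CC[C:5](C)=[N+:9]=[N-:7]`, which bears C5, N7 and N9, and partner B is `C[C:1]#[C:3]CO`, which bears C1 and C3. C5 carries an ethyl and a methyl group and is joined to N9, which in turn is joined to the terminal N7. C1 carries a methyl group and C3 the hydroxymethyl group. The bond C5-C3 forms and the bond N7-C1 forms, so a ring of five atoms closes in the product. The bond C5-N9 drops to a single bond, and the triple bond C3-C1 is drawn as a double bond in the product.

The geometry of the saddle point comes next. According to the calculation, the path runs in one stage, and the reacting atoms form a ring of five atoms at the transition state, which has a single imaginary frequency of 399i cm-1. The optimised structure has a C5-C3 distance of 2.32 Å at the transition state. For this carbon-carbon contact, the forecast of 2.25 Å for C5-C3 is 0.07 Å shorter than the calculated value and counts as a hit. On the other side of the ring the computed structure shows an N7-C1 distance of 2.30 Å. The forecast of 2.55 Å for N7-C1 is 0.25 Å longer than the calculated value.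

The energy is the second part of the question, and a convention is needed for it: unless something else is named, an energy here is a free energy (harmonic, 1 atm) at ωB97M-V/def2-TZVP on geometries from B3LYP-D3(BJ)/def2-SVP in the gas phase, and a barrier is counted from the separated molecules. The other functionals can be set beside the main one: on the geometries optimised at B3LYP-D3(BJ)/def2-SVP, the saddle point's and those of the minima on both sides, the barrier in free energy (harmonic, 1 atm) above the separated molecules in the gas phase comes to 24.8 kcal/mol at B3LYP-D3(BJ)/def2-SVP, 23.4 kcal/mol at B3LYP-D3(BJ)/6-31G(d), 27.2 kcal/mol at M06-2X/6-311+G(d,p), 24.6 kcal/mol at PBE0-D3(BJ)/def2-SVP and 27.8 kcal/mol at ωB97M-V/def2-TZVP. The value to be judged is a barrier of 27.8 kcal/mol in free energy (harmonic, 1 atm) above the separated molecules at ωB97M-V/def2-TZVP//B3LYP-D3(BJ)/def2-SVP in the gas phase. Regarding the height of the climb, the blind forecast of 24.0 kcal/mol for the barrier in free energy (harmonic, 1 atm) above the separated molecules at ωB97M-V/def2-TZVP//B3LYP-D3(BJ)/def2-SVP in the gas phase lies 3.8 kcal/mol under the calculated value.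

What remains is the place of the saddle point between the two ends. A word on the analysis: the bond orders are of Wiberg's kind, in the IAO basis and the charges are IAO charges, at B3LYP-D3(BJ)/def2-SVP. In these terms C5-C3 has made 27% of its change in bond order at the transition state, and N7-C1 has made 23% of its change in bond order. Over both contacts, the two forming bonds have made 25% of their change in bond order on average. On the position itself, the blind forecast that the transition state would be central does not hold: the saddle point is early.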